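What does swapping the methyl group on the alkene for a methoxymethyl group do to this cycloaddition?

Let us begin with what the drawing tells us, before any energy comes in. The reaction with the methoxymethyl group is `C/[N+:9]([CH2-:5])=[CH:3]/C.COC[CH:1]=[CH2:4]>>COC[C@@H:1]1[CH2:5][N:9](C)[C@@H:3](C)[CH2:4]1`. The dipole, `[CH2-:5]/[N+:9](C)=[CH:3]\C`, is common to both reactions. Its N9 carries a methyl group and the formal positive charge, C5 is a methylene end with the formal negative charge, and C3 carries a methyl group. The alkene is `[CH2:4]=[CH:1]COC` in one reaction and `[CH2:4]=[CH:1]C` in the other. In both, C4 is a methylene end and C1 carries the group that varies. C1 gains a bond in the reaction, and the change sits directly on that reacting atom. Two bonds form, C3-C4 and C5-C1, and a ring of five atoms closes. C3-N9 and C4-C1, drawn double, each drop to a single bond. In the methyl member the group on C1 is one carbon. In the methoxymethyl member a methylene carbon joins C1 to an oxygen, and that oxygen carries a methyl group.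

From these structures alone, what would one expect? The forecaster reasoned that the pairing would be governed by the filled orbital of the dipole donating into the empty orbital of the alkene. It thought a methyl group on C1 would act as a mild donor and work against that pairing. The forecaster argued that the oxygen of the methoxymethyl group would pull electron density through the bonds and lower the alkene's empty orbital a little. It expected a weak contact between that oxygen and the hydrogens on C3 and C5. Extra dispersion from the group should help the transition state as well. The forecaster concluded that the methoxymethyl member would have the lower barrier, and it guessed a size for the gap.

Here the level is ωB97M-V/def2-TZVP//B3LYP-D3(BJ)/def2-SVP in the gas phase, energies are told in electronic energy and a barrier is measured from the separated molecules, save where something else is named. On the order of the two barriers, the blind forecast that the methoxymethyl member would have the lower barrier holds: the barrier in electronic energy above the separated molecules at ωB97M-V/def2-TZVP//B3LYP-D3(BJ)/def2-SVP in the gas phase for the methoxymethyl member, 0.6 kcal/mol, is lower than that for the methyl member, 3.4 kcal/mol. The blind forecast of 1.5 kcal/mol for the gap by which the methoxymethyl member would lie below the other, both barriers taken in electronic energy above the separated molecules at ωB97M-V/def2-TZVP//B3LYP-D3(BJ)/def2-SVP in the gas phase, came out 1.3 kcal/mol too small, which counts as a hit. From one member to the other, the barrier in electronic energy above the separated molecules at ωB97M-V/def2-TZVP//B3LYP-D3(BJ)/def2-SVP in the gas phase of the methoxymethyl member lies 2.8 kcal/mol below that of the methyl member.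

Now to the transition states. By bond order is meant the Wiberg bond order in the IAO basis, by charge the IAO charge, at B3LYP-D3(BJ)/def2-SVP. The varied group stands on C1. The bond to ask about now is C5-C1. In the calculation, C5-C1 at the transition state of the methyl member, 2.46 Å, is shorter than that bond at the transition state of the methoxymethyl member, 2.51 Å. The charge on that carbon comes next: the charge on C1 at the transition state of the methoxymethyl member, -0.18 e, is more negative than that at the transition state of the methyl member, -0.15 e. Across the rest of the reacting atoms, the two members are about the same in the C3-C4 distance, the charge on C3, the charge on C5 and the charge on C4, all at the transition state.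

Now take each member by itself. Within the methoxymethyl member, C3-C4 at the transition state of the methoxymethyl member, 2.44 Å, is shorter than C5-C1, 2.51 Å. In terms of progress, C3-C4 and C5-C1 are about equally far along at the transition state of the methoxymethyl member. Within the methyl member, C3-C4 at the transition state of the methyl member, 2.45 Å, and C5-C1, 2.46 Å, are about the same, and C5-C1 and C3-C4 are about equally far along at the transition state of the methyl member. Along the path, the transition state is early in both members.

At the end of the step, the reaction energy in electronic energy between the separate, relaxed molecules of the two sides at ωB97M-V/def2-TZVP//B3LYP-D3(BJ)/def2-SVP in the gas phase for the methyl member, -71.1 kcal/mol, is higher than that for the methoxymethyl member, -73.2 kcal/mol.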